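`C/[N+:2]([CH2-:4])=[CH:5]/C#N.C[Si](C)(C)[C:6]#[CH:9]`

Let us start with the bonds. C5-C6 forms and C4-C9 forms; these are the two links that join the partners. Here is the whole change with its labels: `C/[N+:2]([CH2-:4])=[CH:5]/C#N.C[Si](C)(C)[C:6]#[CH:9]>>C[Si](C)(C)[C:6]1=[CH:9][CH2:4][N:2](C)[C@@H:5]1C#N`.

Now look at what you are given. The one partner, `C/[N+:2]([CH2-:4])=[CH:5]/C#N`, has N2 in the middle, carrying a formal positive charge and a methyl group. On one side of N2 stands C4, a methylene end with the formal negative charge. On the other side stands C5, which carries one hydrogen and the cyano group. The other partner, `C[Si](C)(C)[C:6]#[CH:9]`, is an alkyne: C6 holds the trimethylsilyl group and C9 holds a hydrogen. What comes out? The product `C[N:2]1[CH2:4][CH:9]=[C:6]([Si](C)(C)C)[C@H:5]1C#N` is a five-membered ring. C6-C9 drops to a double bond, N2-C5 drops to a single bond, and N2 ends up as an uncharged amine nitrogen inside the ring.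

So you have questions to take along. Does the path have an intermediate on it? Where on the path does the transition state lie? How high is it? And how do the two new bonds stand at each place you stop?

Before any number, two conventions. On the bonds, charges are IAO charges and bond orders are Wiberg bond orders in the IAO basis. On the energies, energies are given in electronic energy at B3LYP-D3(BJ)/def2-SVP in the gas phase, unless something else is named, and a barrier is counted from the complex of the two partners.

What about the shape of the path? In the calculation the path runs in one stage. Where is the top? As computed, the transition state comes at 27% of the stretch of the path in which the bonds change, and judged by how far the bond changes have come, the transition state is early. And the height? The saddle point stands at a barrier of 5.4 kcal/mol in electronic energy above the complex of the two partners at B3LYP-D3(BJ)/def2-SVP in the gas phase. A second energy on the same geometry yields a barrier of 6.7 kcal/mol in electronic energy above the complex of the two partners at ωB97M-V/def2-TZVP//B3LYP-D3(BJ)/def2-SVP in the gas phase.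

Now walk the path toward the product with me. Stop near the middle of the stretch and look at both gaps between the partners, the one at the methylene end and the one at the carbon with the cyano group: at 51% of the stretch of the path in which the bonds change the electronic energy at B3LYP-D3(BJ)/def2-SVP in the gas phase is 3.9 kcal/mol below the complex of the two partners, with C5-C6 at 2.43 Å (bond order 0.43), C4-C9 at 1.87 Å (0.71).

How does each new bond mark its own midpoint? For the bond at the cyano-bearing carbon, C5-C6 is half changed at 57% of the stretch of the path in which the bonds change. For the bond at the methylene end, C4-C9 is half changed at 40% of that stretch.

What is left to look at? Go on to the product end of the stretch and read the same two distances and bond orders again, and the energy with them: at 99% of the stretch of the path in which the bonds change the electronic energy at B3LYP-D3(BJ)/def2-SVP in the gas phase is 47.3 kcal/mol below the complex of the two partners, with C5-C6 at 1.64 Å (bond order 0.90), C4-C9 at 1.54 Å (0.99).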